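Bonds to settle in `CC[S:1]([CH2:6][CH3:5])=[N:3]S(=O)(=O)C1CC1>>[CH2:5]=[CH2:6].CC[S:1][NH:3]S(=O)(=O)C1CC1`: H5-N3 has to form, H5-C5 and C6-S1 have to break. The step drawn here, read from left to right, is a syn elimination of a sulfilimine over five centres, the nitrogen taking the beta hydrogen, giving an alkene and a sulfenamide. The reactant is one neutral molecule, a sulfilimine with no formal charges as drawn. S1 carries two ethyl groups and is double-bonded to N3. One of these ethyl groups is the reacting one: C6 is its methylene carbon, attached directly to S1, and C5 is its methyl end, with H5 as one of its three hydrogens. N3 bears no hydrogen in the reactant. Its neighbours are S1 and the sulfonyl sulfur, and that sulfur carries two oxo groups and a cyclopropyl group, a three-membered carbon ring. With H5-C5 and C6-S1 broken, C5-C6 rises to a double bond. The step gives two molecules. C5 and C6 make up ethene, each of them now a methylene end with no bond to sulfur. The other product is the sulfenamide: S1 now bears one ethyl group and a single bond to N3, and N3 now bears the former H5 beside the sulfonyl group. Measured from the reactant at its lowest located minimum, the two barriers share one level, B3LYP-D3(BJ)/def2-SVP, which also gave geometries and harmonic frequencies; the gas counts as ideal, 1 atm, 298.15 K; in this class one molecule passes through the saddle point. A Gibbs free energy of activation adds to the electronic barrier the changes in zero-point energy, thermal enthalpy and, times minus the temperature, entropy. This step's barrier: 23.0 kcal/mol in electronic energy, 19.6 kcal/mol in free energy; the correction is -3.4 kcal/mol. 95 of this class's steps give a median correction of -3.6 kcal/mol; their middle four fifths span -4.2 kcal/mol to -3.1 kcal/mol; the step told here lies inside that range. Take 3.6 kcal/mol off a further step's electronic barrier to estimate its barrier in free energy; of the class's counted steps at least four in five lay within the margin, 0.6 kcal/mol. Here: 23.0 kcal/mol less 3.6 kcal/mol leaves 19.4 kcal/mol, against 19.6 kcal/mol computed: 0.2 kcal/mol apart, inside the margin. On the same geometries the more reliable ωB97M-V/def2-TZVP gives this step an electronic barrier of 34.1 kcal/mol.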